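`c1ccc([C:9]([CH:2]=[C:8]=[O:7])=[O:4])cc1.FC(F)(F)[C:5](C(F)(F)F)=[O:1]`

Two bonds have to be made, O4-C5 and C8-O1, in the reaction `c1ccc([C:9]([CH:2]=[C:8]=[O:7])=[O:4])cc1.FC(F)(F)[C:5](C(F)(F)F)=[O:1]>>FC(F)(F)[C:5]1(C(F)(F)F)[O:4][C:9](c2ccccc2)=[CH:2][C:8](=[O:7])[O:1]1`. The step drawn here, read from left to right, is a [4+2] cycloaddition of an alpha-oxoketene with a carbonyl compound to a 1,3-dioxin-4-one. The ketene partner is benzoylketene, built on a chain of three carbons. C9 bears the phenyl ring and is double-bonded to the ketone oxygen O4. C2 is a methine carbon bearing one hydrogen. C8 is the ketene carbon, double-bonded to C2 on one side and to O7 on the other. The atoms O4, C9, C2 and C8 make up the four-atom unit of the cycloaddition, with O4 and C8 as its two ends. The carbonyl partner is hexafluoroacetone: its carbon C5 bears two trifluoromethyl groups and is double-bonded to O1, and these two atoms make up the two-atom unit. The new bond O4-C5 joins the ketone oxygen to the carbonyl carbon, and the new bond C8-O1 joins the ketene carbon to the carbonyl oxygen. Four drawn bonds change order: O4-C9 drops to a single bond, C9-C2 rises to a double bond, C2-C8 drops to a single bond, and C5-O1 drops to a single bond. As drawn, no bond breaks, and every atom of both molecules stays in the product. The phenyl ring on C9 and the trifluoromethyl groups on C5 keep their bonds. The product holds a new six-membered ring with two ring oxygens, O4 and O1, both on C5. C5 now bears these two oxygens and the two trifluoromethyl groups, C9 bears the phenyl ring and O4, and C8 bears O1 and the carbonyl oxygen O7. Both barriers are electronic energies in the gas phase, counted from the complex of the two partners, on geometries from B3LYP-D3(BJ)/def2-SVP. Counted from the separated molecules this step's barrier at M06-2X/def2-TZVP is negative, -0.3 kcal/mol: the two first bind to a complex 8.0 kcal/mol below them, and the saddle point still lies below where they started; so the barriers here count from that complex. -0.9 kcal/mol: by so much this step's barrier moves from M06-2X/def2-TZVP, 7.7 kcal/mol, to ωB97M-V/def2-TZVP, 6.8 kcal/mol. Over 248 steps of the class, computed alike, that change has a median of -1.1 kcal/mol; its middle eight tenths run from -1.5 kcal/mol to -0.7 kcal/mol: this step lies inside that span. In eight of ten or more of these steps the class's median, added to the barrier at M06-2X/def2-TZVP, gave the barrier at ωB97M-V/def2-TZVP to within 0.4 kcal/mol: on a next step of the class computed alike allow for that much. For this step the sum is 6.6 kcal/mol and the barrier at ωB97M-V/def2-TZVP 6.8 kcal/mol: 0.2 kcal/mol apart, within the allowance; with nothing added the two barriers lie 0.9 kcal/mol apart; this step is itself among the 248 steps counted.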